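I start with what is drawn. The methyl member is `C[C:9](=[N:2]\O)/[C:7](C)=[CH:5]/N` and the hydrogen member is `C[C:7](/[CH:9]=[N:2]/O)=[CH:5]\N`. Four atoms react: N2, C9, C7, C5. N2 carries a hydroxyl group. C5 carries an amino group. C7 carries a methyl group in both members. C9 is the one place where the two differ. It bears a methyl group in one and a hydrogen in the other.

Where does C9 sit? It is bonded directly to N2. The new bond is C5-N2, which forms and closes a ring of four atoms. In the same step C7-C5 drops to a single bond, C9-N2 drops to a single bond, and the link from C9 to C7 rises to a double bond. I note that C9 is itself one of the reacting atoms and ends up on the ring double bond. For the methyl member the whole step is `C[C:9](=[N:2]\O)/[C:7](C)=[CH:5]/N>>C[C:9]1=[C:7](C)[CH:5](N)[N:2]1O`.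

Now the expectation from the structures alone. The forecaster reasoned that a methyl group on C9 would push density toward N2 and make it a better nucleophile toward C5. It reasoned that the new ring double bond would carry one more alkyl group, which should stabilise the product and the transition state. The forecaster thought that the contacts of the extra methyl group with its neighbours would already be present in the reactant and should largely cancel along the path. The methyl member should therefore have the lower barrier. The forecaster expected a small gap, because both members would share the main cost of closing the ring.

I need energies now, and one convention covers them: unless something else is named, an energy here is an electronic energy at ωB97M-V/def2-TZVP on geometries from B3LYP-D3(BJ)/def2-SVP in the gas phase, and a barrier is counted from the minimum at the reactant end of the path. On the direction: the blind forecast that the methyl member would have the lower barrier holds: the barrier in electronic energy above the minimum at the reactant end of the path at ωB97M-V/def2-TZVP//B3LYP-D3(BJ)/def2-SVP in the gas phase for the hydrogen member, 32.9 kcal/mol, is higher than that for the methyl member, 31.0 kcal/mol. From one member to the other, the barrier in electronic energy above the minimum at the reactant end of the path at ωB97M-V/def2-TZVP//B3LYP-D3(BJ)/def2-SVP in the gas phase of the methyl member lies 1.9 kcal/mol below that of the hydrogen member. On the size of the gap: the blind forecast of 1.5 kcal/mol for the gap by which the methyl member would lie below the other, both barriers taken in electronic energy above the minimum at the reactant end of the path at ωB97M-V/def2-TZVP//B3LYP-D3(BJ)/def2-SVP in the gas phase, came out 0.4 kcal/mol too small, which counts as a hit.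

Next I look at each transition state. The bond to ask about is C5-N2. The calculation gives this comparison: C5-N2 at the transition state of the hydrogen member, 1.96 Å, and that bond at the transition state of the methyl member, 1.97 Å, are about the same. As for its place on the path, the transition state is central in both members.

Where does the step end? According to the calculation, the reaction energy in electronic energy between the minima at the two ends of the path at ωB97M-V/def2-TZVP//B3LYP-D3(BJ)/def2-SVP in the gas phase for the hydrogen member, 20.7 kcal/mol, is higher than that for the methyl member, 17.3 kcal/mol.

What remains is the geometry's own level. There the calculation gives a barrier of 30.4 kcal/mol in electronic energy above the minimum at the reactant end of the path at B3LYP-D3(BJ)/def2-SVP in the gas phase for the methyl member. Beside it stands a barrier of 33.9 kcal/mol in electronic energy above the minimum at the reactant end of the path at B3LYP-D3(BJ)/def2-SVP in the gas phase for the hydrogen member.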